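The bromo reaction is drawn as `Br[C:8]([CH:1]=[CH2:7])=[CH2:3].CC/[CH:9]=[N:6]/C>>CC[C@H:9]1[CH2:3][C:8](Br)=[CH:1][CH2:7][N:6]1C`. Bromine stands on C8, and C8 itself forms no new bond in the drawing, though it lies next to C3, which does form one. The formyl member has `[CH2:7]=[CH:1][C:8](=[CH2:3])C=O` as its diene, with a formyl group on that same C8 and the rest as drawn. The partner in both is the imine `CC/[CH:9]=[N:6]/C`, with its ethyl group on C9 and its methyl group on N6. Two bonds form, C3-C9 and C7-N6, and a ring of six atoms closes in the product. In that product C8-C1 rises to a double bond and C3-C8, C1-C7 and C9-N6 each drop to a single bond.

What should the change of group do to the barrier? The forecaster reasoned that the diene would supply the electron density and that C3 would have to attack the imine carbon C9. It thought that bromine would leave the diene close to the unsubstituted case. It argued that a formyl group would pull density out of the pi system and drain C3. That drain should slow the attack on C9. The forecaster concluded that the bromo member would have the lower barrier, and it guessed a size for the gap.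

Unless the sentence names something else, read every energy as electronic energy at ωB97M-V/def2-TZVP on geometries from B3LYP-D3(BJ)/def2-SVP in the gas phase and every barrier as measured from the separated molecules. The blind forecast that the bromo member would have the lower barrier does not hold: the barrier in electronic energy above the separated molecules at ωB97M-V/def2-TZVP//B3LYP-D3(BJ)/def2-SVP in the gas phase for the formyl member, 24.2 kcal/mol, is lower than that for the bromo member, 25.3 kcal/mol. As for the size, the blind forecast of 2.0 kcal/mol for the gap by which the bromo member would lie below the other, both barriers taken in electronic energy above the separated molecules at ωB97M-V/def2-TZVP//B3LYP-D3(BJ)/def2-SVP in the gas phase, came out 3.1 kcal/mol too large. In the calculation, the barrier in electronic energy above the separated molecules at ωB97M-V/def2-TZVP//B3LYP-D3(BJ)/def2-SVP in the gas phase of the formyl member lies 1.1 kcal/mol below that of the bromo member.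

What do the two transition states look like? The reacting atoms form a ring of six atoms in each, and each is endo. The bond orders are of Wiberg's kind, in the IAO basis, at B3LYP-D3(BJ)/def2-SVP.

The group stands on C8, next to C3. The bond to look at now is C3-C9. The two members are about the same in the mean share of their change in bond order that the two forming bonds have made and the share of its change in bond order that C3-C9 has made, all at the transition state.

How far has the other new bond come? C7-N6 closes at the other end of the diene, away from the group on C8. C7-N6 has made 44% of its change in bond order at the transition state of the bromo member, and C7-N6 has made 39% of its change in bond order at the transition state of the formyl member. C7-N6 and C3-C9 are about equally far along at the transition state of the formyl member.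

Where on the path does the saddle point sit? The transition state is early in both members.

How evenly do the two forming bonds change? The synchronicity at the transition state of the bromo member, 0.90, is smaller than that at the transition state of the formyl member, 0.98.

Where does the step end? Each member closes the ring drawn above. The reaction energy in electronic energy between the separate, relaxed molecules of the two sides at ωB97M-V/def2-TZVP//B3LYP-D3(BJ)/def2-SVP in the gas phase for the formyl member, -36.7 kcal/mol, is lower than that for the bromo member, -34.0 kcal/mol.

And the two barriers on the level used for the geometries? The barrier in electronic energy above the separated molecules at B3LYP-D3(BJ)/def2-SVP in the gas phase for the bromo member, 19.4 kcal/mol, is higher than that for the formyl member, 18.2 kcal/mol.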